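Which groups sit on the atoms that react? In the reactant `C[C@:6]12[C@H]([CH2:2][O:9]1)[CH2:4]2`, C6 carries a methyl group and is bonded to O9, while C2 stands next to O9 and carries H2. The molecule is drawn with two fused rings, one of three atoms and one of four, the second holding the oxygen.

Which bonds have to change? Two channels are on the table, and each removes H2 from C2. Channel 1 is drawn as `C[C@:6]12[C@H]([CH2:2][O:9]1)[CH2:4]2>>C[C:6]1=[O+:9][CH-:2][C@@H]1[CH3:4]`. Here C4-H2 forms, C2-H2 breaks, C6-C4 breaks, and C6-O9 gains double-bond character. The product of this channel is drawn with a ring of four atoms that holds a positive oxygen and a negative carbon. Channel 2 is drawn as `C[C@]12C[C@H:3]1[CH2:2][O:9]2>>CC1([O+:9]=[CH-:2])C[CH2:3]1`. Here C3-H2 forms, C2-H2 breaks, C3-C2 breaks, and C2-O9 gains double-bond character. The product of this channel is drawn with a ring of three atoms, and a positive oxygen outside that ring is doubly bound to a negative carbon.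

What has to be known next is how high each saddle point lies and how it is built. Before any number, what would the structures alone suggest? The forecaster reasoned that H2 in channel 2 would shift over a single bond, a short distance. It reasoned that H2 in channel 1 would have to span two carbons with no bond between them, a longer migration. The forecaster expected that the four-membered ring of that product would be very high in energy, and that the transition state would carry much of that character. The forecaster expected that channel 2 would have the distinctly lower barrier, and it guessed a figure for the gap.

The level is ωB97X-D3/def2-TZVP in the gas phase and the energies are given in electronic energy, unless something else is named; a barrier is counted from the reactant as the data set optimised it. The energies at ωB97X-D3/def2-TZVP are those of the data set of Grambow, Pattanaik and Green; the set checked for each saddle point that the motion of the imaginary mode fits the bonds that change and reports no path followed down from any of them; bond orders, charges and any energy named at B3LYP-D3(BJ)/def2-SVP are ours, on the data set's geometries. The blind forecast that channel 2 would have the lower barrier holds: the barrier in electronic energy at ωB97X-D3/def2-TZVP in the gas phase (above the reactant as the data set optimised it) on channel 1, 87.5 kcal/mol, is higher than that on channel 2, 86.4 kcal/mol. As to the size of the gap, the blind forecast of 15.0 kcal/mol for the gap by which channel 2 would lie below the other, both barriers taken in electronic energy at ωB97X-D3/def2-TZVP in the gas phase (above the reactant as the data set optimised it), came out 13.9 kcal/mol too large.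

What do the changing bonds measure at each saddle point? The calculation finds 1.40 Å for C4-H2 and 1.43 Å for C2-H2 and 2.17 Å for C6-C4 at the transition state of channel 1. C4-H2 at the transition state of channel 1, 1.40 Å, and C2-H2, 1.43 Å, are about the same. A look at channel 2 gives 1.24 Å for C3-H2 and 1.32 Å for C2-H2 and 1.97 Å for C3-C2 at the transition state of channel 2. C2-H2 at the transition state of channel 2, 1.32 Å, is longer than C3-H2, 1.24 Å.

Lengths are one measure, and bond orders are another. The bond orders are of Wiberg's kind, in the IAO basis, at B3LYP-D3(BJ)/def2-SVP on the data set's geometries. How far has each changing bond come? C4-H2 stands at 51% of its change in bond order at the transition state of channel 1, C2-H2 stands at 53% of its change in bond order, and C6-C4 stands at 72% of its change in bond order. Two statements place these bonds against each other: C2-H2 and C4-H2 are about equally far along at the transition state of channel 1, and at the transition state of channel 1, C2-H2 is less advanced than C6-C4. The same question goes to the second saddle point: C3-H2 stands at 49% of its change in bond order at the transition state of channel 2, C2-H2 stands at 53% of its change in bond order, and C3-C2 stands at 45% of its change in bond order. Where does each saddle point stand between its two sides? The transition state is central in both channels.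

What can these two barriers say of the outcome? The barrier in electronic energy at ωB97X-D3/def2-TZVP in the gas phase (above the reactant as the data set optimised it) of channel 2 lies 1.1 kcal/mol below that of channel 1. No winner is named among these channels: the data set holds further channels from this reactant that are not told here.

And the two products? Set side by side, the reaction energy in electronic energy at ωB97X-D3/def2-TZVP in the gas phase (between the two sides as the data set optimised them) on channel 2, 46.4 kcal/mol, is higher than that on channel 1, 45.2 kcal/mol.

One question is left: where do the two saddle points differ? For the bond that both channels break at the same hydrogen, the share of change comes first: the share of its change in bond order that C2-H2 has made at the transition state of channel 1, 53%, and that at the transition state of channel 2, 53%, are about the same. The length of that bond is the other measure: C2-H2 at the transition state of channel 1, 1.43 Å, is longer than that bond at the transition state of channel 2, 1.32 Å. Does the C2-H2 distance at the transition state go along with the barrier?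

In this pair the lower barrier in electronic energy at ωB97X-D3/def2-TZVP in the gas phase goes with the shorter C2-H2 distance at the transition state.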